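B: How much of the new ring bond exists at the top of the climb, and how high is that climb?

A: Start from the drawing: `C/[CH:3]=[CH:7]/[CH:9]=[CH:8]\[C:4](Cl)=[C:6]=O>>C[C@H:3]1[CH:7]=[CH:9][CH:8]=[C:4](Cl)[C:6]1=O`

A: The step drawn here, read from left to right, is a six-electron ring closure of a dienylketene to a cyclohexa-2,4-dienone.

B: Which bond has to form, and what stands on the atoms involved?

A: One bond forms, C6-C3. C6 carries the oxygen, and C3 carries the methyl group at the far end of the chain. Joining them closes a six-membered ring of C3, C7, C9, C8, C4 and C6. The chlorine sits on C4, right next to C6.

B: And the rest of the chain?

A: The drawing shifts the double bonds. C7-C3, C8-C9 and C6-C4 each drop to a single bond, while C4-C8 and C9-C7 each rise to a double bond.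

B: So how far apart are C6 and C3 at the transition state, and how much of the bond is there?

A: The charges are IAO charges and the bond orders are of Wiberg's kind, in the IAO basis, at B3LYP-D3(BJ)/def2-SVP. The finished ring has a C6-C3 distance of 1.54 Å at the product end of the path, and the optimised transition state has a C6-C3 distance of 2.29 Å at the transition state and a C6-C3 bond order of 0.23. C6-C3 stands at 21% of its change in bond order, and the transition state is early.

B: What do the bonds drawn double in the chain look like at that point?

A: At the transition state they show a C6-C4 bond order of 1.45 at the transition state, a C8-C9 bond order of 1.59 and a C7-C3 bond order of 1.60. The two drawn single bonds show a C4-C8 bond order of 1.24 and a C9-C7 bond order of 1.25.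

B: Which of the two closing atoms bears the positive charge as they meet?

A: C6 has a charge of 0.42 e on C6 at the reactant end of the path and a charge of 0.37 e on C6 at the transition state. C3 has a charge of -0.11 e on C3 at the reactant end of the path and a charge of -0.14 e on C3 at the transition state.

B: Does anything interrupt the path between the two ends?

A: The path has a single stage.

B: Then how high is the climb, and where does the step end?

A: What follows is enthalpy at ωB97M-V/def2-TZVP on geometries from B3LYP-D3(BJ)/def2-SVP in the gas phase wherever nothing else is named, with each barrier counted from the minimum at the reactant end of the path. The calculation gives a 4.9 kcal/mol barrier in enthalpy above the minimum at the reactant end of the path at ωB97M-V/def2-TZVP//B3LYP-D3(BJ)/def2-SVP in the gas phase. The step ends with a reaction energy of -33.4 kcal/mol in enthalpy between the minima at the two ends of the path at ωB97M-V/def2-TZVP//B3LYP-D3(BJ)/def2-SVP in the gas phase.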